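The isopropyl member: `CC(C)[CH:1]=[C:6]=O.COC(=O)OC[CH:9]=[O:4]>>COC(=O)OC[C@@H:9]1[C@H:1](C(C)C)[C:6](=O)[O:4]1`. The fluoro member: `O=[C:6]=[CH:1]F.COC(=O)OC[CH:9]=[O:4]>>COC(=O)OC[C@@H:9]1[C@H:1](F)[C:6](=O)[O:4]1`. As drawn, from left to right, either reaction is a [2+2] cycloaddition of a ketene with a carbonyl compound to a beta-lactone.

The aldehyde is the same in both reactions: its carbonyl carbon C9, double-bonded to O4 and carrying one hydrogen, is attached to a methylene group, whose oxygen links it to a methyl carbonate. The other molecule in each reaction is a monosubstituted ketene, with C1 double-bonded to the central carbon C6, and C6 double-bonded to a terminal oxygen. In both members two bonds form: C1-C9 joins the substituted ketene carbon to the aldehyde carbon, and C6-O4 joins the central ketene carbon to the aldehyde oxygen. C1-C6 drops to a single bond, and C9-O4 drops to a single bond. The one change between the reactions is the group on C1: the isopropyl member carries an isopropyl group there, attached through its central carbon, and the fluoro member carries a fluorine atom. In each member this group stands directly on an atom of the new C1-C9 bond. Each product is a beta-lactone, a four-membered ring. The ring runs from C9 to C1, C6 and O4 and back to C9; C6 holds the exocyclic carbonyl oxygen, and the methyl carbonate side chain stays on C9 through its methylene group.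

Gaps of 1.0 kcal/mol or less are left uncalled; the zero of both barriers is the separated molecules; the barriers are told in electronic energy, in the gas phase; no structure is optimised anew for either level: the geometries are those of B3LYP-D3(BJ)/def2-SVP. At M06-2X/def2-TZVP one finds a barrier of 23.6 kcal/mol for the isopropyl member and of 15.2 kcal/mol for the fluoro member; between the two lies a gap of 8.4 kcal/mol, the fluoro member being the lower. At ωB97M-V/def2-TZVP the barrier is 21.8 kcal/mol for the isopropyl member and 13.7 kcal/mol for the fluoro member, a gap of 8.1 kcal/mol with the fluoro member as the lower. The barriers move by -1.8 kcal/mol for the isopropyl member and by -1.5 kcal/mol for the fluoro member between M06-2X/def2-TZVP and ωB97M-V/def2-TZVP: the gap (the fluoro member's barrier less the isopropyl member's) goes from -8.4 kcal/mol to -8.1 kcal/mol and so moves by 0.3 kcal/mol. Taking the counted pairs of the class together, 461 pairs of 357 reactions, a single barrier moves by a median of 1.0 kcal/mol, the gap of a pair by a median of 0.2 kcal/mol, signs left aside; eight of ten gaps keep within 0.6 kcal/mol; counted over the 335 pairs whose gap is called at M06-2X/def2-TZVP: the same order at ωB97M-V/def2-TZVP in 322, the other order in none, too close to call in 13; the count holds this pair too. Where a further pair of the class comes in, the gap at ωB97M-V/def2-TZVP is estimated as the gap at M06-2X/def2-TZVP, plus or minus 0.6 kcal/mol in eight cases of ten; a single barrier is another matter: its median move, 1.0 kcal/mol, is at least twice the gap's, 0.2 kcal/mol; the 0.6 kcal/mol comes from the spread of the gaps' moves and holds nothing of the error of either level. This pair's gap moves by 0.3 kcal/mol, within the 0.6 kcal/mol that eight of ten keep; the pair's order holds: the fluoro member has the lower barrier at M06-2X/def2-TZVP and at ωB97M-V/def2-TZVP.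

How often such an estimate holds was counted on some computed cases of the class; for further cases it may hold less often.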